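Three groups stand on the reacting atoms in `C=CC[N+:9](=[CH2:7])[O-:5].C/[CH:8]=[CH:6]/C=O>>C=CC[N:9]1[CH2:7][C@@H:8](C)[C@H:6](C=O)[O:5]1`: an allyl group on N9, a methyl group on C8 and a formyl group on C6. As drawn, from left to right, this step is a 1,3-dipolar cycloaddition of a nitrone to an alkene. The left side holds two molecules. The nitrone `C=CC[N+:9](=[CH2:7])[O-:5]` has a double bond from N9 to the methylene carbon C7, with a formal positive charge on N9 and a formal negative charge on O5. The alkene `C/[CH:8]=[CH:6]/C=O` is an aldehyde whose double bond C8-C6 is drawn trans. The right side holds one molecule, `C=CC[N:9]1[CH2:7][C@@H:8](C)[C@H:6](C=O)[O:5]1`, which has a ring of five atoms and carries no formal charges. Two bonds form. C7-C8 is a new bond between the methylene carbon of the nitrone and the carbon bearing the methyl group. O5-C6 is a new bond between the nitrone oxygen and the carbon bearing the formyl group. C7-N9 drops to a single bond, and C8-C6 drops to a single bond. As drawn, no pair of bonded atoms on the left is parted on the right. C8 and C6 are both stereocentres in the product, each drawn with a defined configuration. In this class two molecules become one; geometries, harmonic frequencies and energies are all computed at B3LYP-D3(BJ)/def2-SVP in the gas phase; for both reaction energies the reactant side's energy is taken off the product side's: a difference between the separate, relaxed molecules of the two sides. For this step the calculation gives a reaction energy of -27.4 kcal/mol in electronic energy and of -23.3 kcal/mol with zero-point energy: its correction is +4.1 kcal/mol. Zero-point energy is what vibrations hold even at absolute zero; one molecule made from two has more vibrations than the two had together. Class aside, over 22,029 computed steps in which two molecules become one, none larger than 28 non-hydrogen atoms, the middle one of the corrections is +4.5 kcal/mol; four in five stay between +3.4 kcal/mol and +5.6 kcal/mol; for a similar step of a class not counted here: add 4.5 kcal/mol to its electronic reaction energy; margin 1.1 kcal/mol. That count is mostly of cycloadditions, though, and a whole class of any kind can lie outside its margin. In this class by itself 494 steps are counted: a median correction of +4.2 kcal/mol, with four in five from +3.6 kcal/mol to +4.7 kcal/mol; this step lies inside that range. To estimate the reaction energy with zero-point energy of a further step of this class, add 4.2 kcal/mol to its electronic reaction energy and allow 0.6 kcal/mol (how far that range reaches from its median); it is the correction's spread that the margin measures: how accurate the reaction energy is at this level is another matter. The coarser rule, worked on this step, gives -22.9 kcal/mol where the calculation has -23.3 kcal/mol: 0.4 kcal/mol apart, inside the coarser rule's margin of 1.1 kcal/mol. The class's rule, worked likewise: -27.4 kcal/mol plus 4.2 kcal/mol gives -23.2 kcal/mol, 0.1 kcal/mol from the computed -23.3 kcal/mol, inside the class's margin of 0.6 kcal/mol; here the class's rule comes nearer.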